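`C[C:7](=[C:2](C)C)[NH:4][C:3](=O)O`

Before any number is trusted, what has to happen to the bonds? C3-C2 forms and N4-C3 breaks. The drawn structures also show that N4-C7 rises to a double bond and that C7-C2 drops to a single bond. The whole change is `C[C:7](=[C:2](C)C)[NH:4][C:3](=O)O>>[H]/[N:4]=[C:7](\C)[C:2](C)(C)[C:3](=O)O`.

Read from `C[C:7](=[C:2](C)C)[NH:4][C:3](=O)O`, the carboxyl carbon C3 hangs on N4, N4 is joined to C7, and C7 is doubly bonded to C2, which carries two methyl groups. In `[H]/[N:4]=[C:7](\C)[C:2](C)(C)[C:3](=O)O` the carboxyl group stands on C2, and N4 keeps its hydrogen as part of an imine. So the carboxyl group leaves nitrogen and arrives at the carbon two atoms along. At the saddle point the reacting atoms C3, N4, C7 and C2 form a ring of four atoms.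

What has to be known next? How high is the barrier for this shift, and what does the step cost between its end points? And a sceptic's question on top: how does each number depend on the level that is named beside it? A convention comes ahead of the energies: unless something else is named, an energy here is an electronic energy at B3LYP-D3(BJ)/def2-SVP in the gas phase, and a barrier is counted from the minimum at the reactant end of the path. The geometries, the saddle point's and those of both minima, were optimised at that level, and every other level is a single point on them.

For the climb the calculation finds a barrier of 59.5 kcal/mol in electronic energy above the minimum at the reactant end of the path at B3LYP-D3(BJ)/def2-SVP in the gas phase. Between the end points it finds a 7.5 kcal/mol reaction energy in electronic energy between the minima at the two ends of the path at B3LYP-D3(BJ)/def2-SVP in the gas phase.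

What does the next level say of the same saddle point? There the result is a barrier of 60.6 kcal/mol in electronic energy above the minimum at the reactant end of the path at M06-2X/def2-TZVP//B3LYP-D3(BJ)/def2-SVP in the gas phase. Set against the geometry's own level, in electronic energy in the gas phase, the change from B3LYP-D3(BJ)/def2-SVP to M06-2X/def2-TZVP//B3LYP-D3(BJ)/def2-SVP raises the barrier, counted from the minimum at the reactant end of the path, by 1.1 kcal/mol. The end points are separated by a 5.5 kcal/mol reaction energy in electronic energy between the minima at the two ends of the path at M06-2X/def2-TZVP//B3LYP-D3(BJ)/def2-SVP in the gas phase.

And the third level? It yields a barrier of 58.8 kcal/mol in electronic energy above the minimum at the reactant end of the path at ωB97M-V/def2-TZVP//B3LYP-D3(BJ)/def2-SVP in the gas phase. For the end points it yields a 3.8 kcal/mol reaction energy in electronic energy between the minima at the two ends of the path at ωB97M-V/def2-TZVP//B3LYP-D3(BJ)/def2-SVP in the gas phase. As for the shift, in electronic energy in the gas phase, the change from B3LYP-D3(BJ)/def2-SVP to ωB97M-V/def2-TZVP//B3LYP-D3(BJ)/def2-SVP moves the barrier, counted from the minimum at the reactant end of the path, by 0.7 kcal/mol, which counts as about the same.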